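Student: How high is the barrier when `C=CCC(N)=C(N)N` closes to `[H]/N=C(\N)C1(N)CC1=C` and gives off `[H][H]`, and what does the transition state look like?

Tutor: Let us begin with what somebody would think who sees only the drawn structures. The forecaster thought first of a group transfer in which two covalently bound hydrogens leave as one neutral molecule. It reasoned that the hydrogen on the alkene carbon is strongly bound and would get no polar help in leaving. It argued that the neighbouring amino groups would do nothing for the cost of joining two hydrogens. The forecaster reasoned further that the closing of a small ring with a double bond attached to it should push the barrier up. The forecaster judged the reaction to be energy-consuming, so it expected a transition state lying late. The pair of hydrogens should then stand only somewhat further apart than in the free molecule. The bond from nitrogen to its hydrogen was expected to be clearly stretched but still to keep some hold.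

Now read the structures yourself. In the labelled reaction `C=[CH:3]C[C:9](N)=[C:4](N)[NH2:5]>>[H]/[N:5]=[C:4](\N)[C:9]1(N)C[C:3]1=C.[H][H]` the atoms C3, H3, H5, N5, C4 and C9 are the ones that reorganise, and at the transition state they form a ring of six atoms. C3-H3 breaks and N5-H5 breaks. H5-H3 forms, and C9-C3 forms. That closure makes a three-membered ring in the drawn product, and the terminal methylene group stays attached to C3 by its double bond.

Geometry comes next, starting with the two hydrogens. The optimised saddle point has H5-H3 measuring 1.01 Å at the transition state, to be set beside H5-H3 measuring 0.77 Å at the product end of the path. On that distance, the blind forecast of 1.02 Å for H5-H3 at the transition state is 0.01 Å longer than the calculated value and counts as a hit. Turn then to the hydrogen on nitrogen, where the path starts from N5-H5 measuring 1.01 Å at the reactant end of the path, and the saddle point shows N5-H5 measuring 1.32 Å at the transition state. The forecast of 1.35 Å for N5-H5 is 0.03 Å longer than the calculated value and counts as a hit. The other two bonds complete the picture: the calculation finds C3-H3 measuring 1.50 Å and C9-C3 measuring 1.56 Å.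

How far has each bond come? A word on terms: by bond order is meant the Wiberg bond order in the IAO basis, by charge the IAO charge, at B3LYP-D3(BJ)/def2-SVP. For the carbon-carbon closure, C9-C3 has covered 90% of the way to its product bond order at the transition state, whereas H5-H3 has covered 41% of the way to its product bond order. For the two bonds being given up, C3-H3 has covered 58% of the way to its product bond order, and N5-H5 has covered 54% of the way to its product bond order. As a summary figure, on average the four forming and breaking bonds stand at 61% of their change in bond order. Regarding the sequence, along the path C9-C3 changes before H5-H3, and the path has a single stage. The motion across the top is characterised by a single imaginary frequency of 1420i cm-1; within it, H5-H3 makes up 44% of the stretching of the four forming and breaking bonds in the imaginary mode, and N5-H5 makes up 41% of the stretching of the four forming and breaking bonds in the imaginary mode. Position on the path: the blind forecast that the transition state would be late holds: the transition state is late.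

That leaves your question about the height. The convention is this: unless something else is named, an energy here is an electronic energy at ωB97M-V/def2-TZVP on geometries from B3LYP-D3(BJ)/def2-SVP in the gas phase, and a barrier is counted from the minimum at the reactant end of the path. Between its two ends the step has a 38.8 kcal/mol reaction energy in electronic energy between the minima at the two ends of the path at ωB97M-V/def2-TZVP//B3LYP-D3(BJ)/def2-SVP in the gas phase. The climb to the saddle point comes out as a barrier of 83.7 kcal/mol in electronic energy above the minimum at the reactant end of the path at ωB97M-V/def2-TZVP//B3LYP-D3(BJ)/def2-SVP in the gas phase. For the height, then, the blind forecast of 72.0 kcal/mol for the barrier in electronic energy above the minimum at the reactant end of the path at ωB97M-V/def2-TZVP//B3LYP-D3(BJ)/def2-SVP in the gas phase lies 11.7 kcal/mol under the calculated value.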